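Let us put the reactant on the board, `C/[C:7](N)=[CH:3]/O[C:8](=O)[CH3:5]`, and read what sits where. C7 and C3 share the double bond. C7 bears an amino group and a methyl group; C3 bears one hydrogen and the ester oxygen. That oxygen leads on to C8, the acyl carbon, which holds its carbonyl oxygen and the methyl carbon C5. The product is `C[C:7](N)([C@H:3]1O[C:8]1=O)[CH3:5]`. In it C3, the ester oxygen and C8 make a ring of three atoms, and C7 sits outside that ring with two methyl groups and the amino group. So the bookkeeping is this: C8-C3 forms, C5-C7 forms, C5-C8 breaks, and C7-C3 drops to a single bond. The reacting atoms C3, C7, C5 and C8 form a ring of four atoms at the transition state.

What would one say from the drawing alone? The forecaster reasoned that the nitrogen on C7 pushes electron density onto C3, and it reasoned that C8 is an electrophilic carbon kept near C3 by the oxygen link. It therefore expected C3 to bond to C8 as the opening move. The forecaster thought that the methyl group could leave C8 only once C8 had become tetrahedral, and that a positively charged C7 would be waiting to take it. From this it expected ring closure and then methyl shift, two stages over one transition state. The forecaster judged that the product should lie high in energy, so the transition state should come late. It also expected a very costly climb for a methyl group migrating while a small ring closes.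

Now we walk the computed path. Two conventions before anything else: the level is B3LYP-D3(BJ)/def2-SVP in the gas phase and the energies are given in electronic energy, unless something else is named; a barrier is counted from the minimum at the reactant end of the path. And by bond order is meant the Wiberg bond order in the IAO basis, by charge the IAO charge.

We start where C8-C3 is on its way and ask what the methyl carbon is doing there. In the calculation, at 24% of the stretch of the path in which the bonds change the electronic energy at B3LYP-D3(BJ)/def2-SVP in the gas phase is 48.3 kcal/mol above the minimum at the reactant end of the path, with C5-C7 at 2.74 Å (bond order 0.00), C8-C3 at 1.69 Å (0.48), C5-C8 at 1.52 Å (0.98). Concerning the sequence of these two bonds, the blind forecast that C8-C3 would change before C5-C8 along the path holds: along the path C5-C8 lags behind C8-C3. For the second new bond, along the path C5-C7 lags behind C8-C3.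

Next we look at the top of the profile, with an eye on the two bonds to C5. There, at 64% of the stretch of the path in which the bonds change the electronic energy at B3LYP-D3(BJ)/def2-SVP in the gas phase is 91.5 kcal/mol above the minimum at the reactant end of the path, with C5-C7 at 2.35 Å (bond order 0.28), C8-C3 at 1.46 Å (0.89), C5-C8 at 1.99 Å (0.46). On the location of that saddle point, the blind forecast that the transition state would be late does not hold: judged by how far the bond changes have come, the transition state is central. The forecast that the path would run in two stages does not hold: the path has a single stage.

How high is the climb? The path itself has a barrier of 91.5 kcal/mol in electronic energy above the minimum at the reactant end of the path at B3LYP-D3(BJ)/def2-SVP in the gas phase, and the single-point check yields a barrier of 92.5 kcal/mol in electronic energy above the minimum at the reactant end of the path at ωB97M-V/def2-TZVP//B3LYP-D3(BJ)/def2-SVP in the gas phase. As to the height, the blind forecast of 58.0 kcal/mol for the barrier in electronic energy above the minimum at the reactant end of the path at B3LYP-D3(BJ)/def2-SVP in the gas phase was 33.5 kcal/mol too low.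

What remains is the far side, where we want to see where the methyl carbon ends up between C8 and C7. Close to the end of the bond changes, at 99% of the stretch of the path in which the bonds change the electronic energy at B3LYP-D3(BJ)/def2-SVP in the gas phase is 51.6 kcal/mol above the minimum at the reactant end of the path, with C5-C7 at 1.89 Å (bond order 0.86), C8-C3 at 1.44 Å (0.94), C5-C8 at 2.42 Å (0.02).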